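`C=C[C:3](C(=O)OC)=[N+:8]=[N-:2].C[C:4]#[C:7]C=O`

The diazo carbon C3 carries a vinyl group and a methyl ester, while in the alkyne C7 carries the aldehyde and C4 carries a methyl group. Drawn out, the step is `C=C[C:3](C(=O)OC)=[N+:8]=[N-:2].C[C:4]#[C:7]C=O>>C=C[C@@:3]1(C(=O)OC)[N:8]=[N:2][C:4](C)=[C:7]1C=O`. The step drawn here, read from left to right, is a 1,3-dipolar cycloaddition of a diazo compound to an alkyne. Two new bonds must form, C3-C7 and N2-C4. The product is a five-membered ring.

From these structures one would expect the aldehyde to lower the alkyne's empty orbital and make it a good partner for the electron-rich end of the dipole. The forecaster reasoned that the ester and vinyl group would spread out the electron density of the diazo carbon, and that this would make a sluggish dipole. The forecaster thought the new quaternary centre at C3 would add some cost. The forecaster judged that pairing C3 with C7 would pack the ester, vinyl and aldehyde groups on adjacent positions. For the overall change, the forecaster expected a strongly downhill step with pi bonds traded for new sigma bonds. The forecaster thought the gain would be tempered by the quaternary carbon and by partly lost conjugation of the dipole with the ester and vinyl group.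

How high is the climb, then? Unless something else is named, barriers are counted from the separated molecules and given in electronic energy, in the gas phase, at ωB97M-V/def2-TZVP//B3LYP-D3(BJ)/def2-SVP. The calculation gives a barrier that comes to 19.0 kcal/mol above the separated molecules, in electronic energy at ωB97M-V/def2-TZVP//B3LYP-D3(BJ)/def2-SVP in the gas phase. The blind forecast of 21.0 kcal/mol for the barrier in electronic energy above the separated molecules at ωB97M-V/def2-TZVP//B3LYP-D3(BJ)/def2-SVP in the gas phase turned out 2.0 kcal/mol too high, which counts as a hit.

A chemist planning a reaction will meet this saddle point under other names. With zero-point energy, the figure becomes a barrier that comes to 20.0 kcal/mol above the separated molecules, in electronic energy with zero-point energy at ωB97M-V/def2-TZVP//B3LYP-D3(BJ)/def2-SVP in the gas phase. The enthalpy of activation is the enthalpy of the saddle point minus that of the separated molecules. That quantity appears as a barrier that comes to 19.4 kcal/mol above the separated molecules, in enthalpy at ωB97M-V/def2-TZVP//B3LYP-D3(BJ)/def2-SVP in the gas phase. Free energy brings a barrier that comes to 34.1 kcal/mol above the separated molecules, in free energy (harmonic, 1 atm) at ωB97M-V/def2-TZVP//B3LYP-D3(BJ)/def2-SVP in the gas phase. Going from electronic energy to free energy (harmonic, 1 atm) at B3LYP-D3(BJ)/def2-SVP in the gas phase raises the barrier, counted from the separated molecules, by 15.1 kcal/mol. Treating the low modes after Grimme brings a barrier that comes to 34.1 kcal/mol above the separated molecules, in free energy (low modes after Grimme, 1 atm) at ωB97M-V/def2-TZVP//B3LYP-D3(BJ)/def2-SVP in the gas phase. The change of standard state then brings a barrier that comes to 32.2 kcal/mol above the separated molecules, in free energy (low modes after Grimme, 1 M) at ωB97M-V/def2-TZVP//B3LYP-D3(BJ)/def2-SVP in the gas phase. Its harmonic counterpart is a barrier that comes to 32.2 kcal/mol above the separated molecules, in free energy (harmonic, 1 M) at ωB97M-V/def2-TZVP//B3LYP-D3(BJ)/def2-SVP in the gas phase.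

Next, keep the geometries and change the method. One set of structures, the saddle point and the minima on both sides as optimised at B3LYP-D3(BJ)/def2-SVP, gives a barrier in electronic energy above the separated molecules in the gas phase of 13.9 kcal/mol at B3LYP-D3(BJ)/def2-SVP, 16.9 kcal/mol at M06-2X/6-31G(d), 16.6 kcal/mol at PBE0-D3(BJ)/def2-TZVP and 19.0 kcal/mol at ωB97M-V/def2-TZVP. Set against B3LYP-D3(BJ)/def2-SVP, M06-2X/6-31G(d)//B3LYP-D3(BJ)/def2-SVP raises the barrier, counted from the separated molecules, by 3.0 kcal/mol; both barriers are in electronic energy in the gas phase. Set against B3LYP-D3(BJ)/def2-SVP, PBE0-D3(BJ)/def2-TZVP//B3LYP-D3(BJ)/def2-SVP raises the barrier, counted from the separated molecules, by 2.7 kcal/mol; both barriers are in electronic energy in the gas phase.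

Last comes the medium. At B3LYP-D3(BJ)/def2-SVP, in electronic energy, a conductor-like polarizable continuum model of toluene in place of the gas phase raises the barrier, counted from the separated molecules, by 1.1 kcal/mol. At B3LYP-D3(BJ)/def2-SVP, in electronic energy, the SMD (solvation model based on density) continuum model of toluene in place of the gas phase raises the barrier, counted from the separated molecules, by 1.5 kcal/mol. At B3LYP-D3(BJ)/def2-SVP, in electronic energy, a conductor-like polarizable continuum model of acetonitrile in place of the gas phase raises the barrier, counted from the separated molecules, by 1.9 kcal/mol. At B3LYP-D3(BJ)/def2-SVP, in electronic energy, the SMD (solvation model based on density) continuum model of acetonitrile in place of the gas phase raises the barrier, counted from the separated molecules, by 1.8 kcal/mol.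

Now for where the step leads. The path ends with a reaction energy of -39.8 kcal/mol between the minima at the two ends of the path, in electronic energy at ωB97M-V/def2-TZVP//B3LYP-D3(BJ)/def2-SVP in the gas phase. The same minima give a reaction energy of -33.9 kcal/mol between the minima at the two ends of the path, in electronic energy at B3LYP-D3(BJ)/def2-SVP in the gas phase. The two sides show a reaction energy of -45.5 kcal/mol between the separate, relaxed molecules of the two sides, in electronic energy at ωB97M-V/def2-TZVP//B3LYP-D3(BJ)/def2-SVP in the gas phase. The blind forecast of -38.0 kcal/mol for the reaction energy in electronic energy between the separate, relaxed molecules of the two sides at ωB97M-V/def2-TZVP//B3LYP-D3(BJ)/def2-SVP in the gas phase turned out 7.5 kcal/mol too high.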